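`C/[CH:4]=[CH:9]/[CH:6]=[CH:2]/Cl.c1coc(C[CH:1]=[O:5])n1`

The diene chain carries a methyl group on C4 and a chlorine on C2. The aldehyde carbon C1 carries a methylene linked to an oxazole ring, and O5 is its carbonyl oxygen. The reaction as drawn is `C/[CH:4]=[CH:9]/[CH:6]=[CH:2]/Cl.c1coc(C[CH:1]=[O:5])n1>>C[C@H:4]1[CH:9]=[CH:6][C@@H:2](Cl)[O:5][C@H:1]1Cc1ncco1`.

The step drawn here, read from left to right, is a hetero-Diels-Alder reaction of a diene with a heterodienophile.

Which bonds change? C4-C1 and C2-O5 are the new bonds. C1-O5 drops to a single bond, C4-C9 drops to a single bond, C6-C2 drops to a single bond, and C9-C6 rises to a double bond. The product ring has six atoms.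

What might one foresee from these structures? The forecaster judged the aldehyde unactivated. It reasoned that the oxazole side chain would be a spectator. The forecaster reasoned that the methyl group would help the new bond at C4 and that the chlorine would slow the one at C2. It expected a poor orbital match between this aldehyde and this diene. The forecaster concluded that the climb would stand well above that of an all-carbon cycloaddition with an activated partner. For the overall energy change, the forecaster reasoned that trading a carbonyl pi bond for a carbon-oxygen sigma bond would gain less than in the all-carbon case. It expected a moderate release of energy.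

How high is the climb? The setting, unless another is named: electronic energy, ωB97M-V/def2-TZVP//B3LYP-D3(BJ)/def2-SVP, the gas phase, with a barrier measured from the separated molecules. The saddle point has a barrier of 22.0 kcal/mol in electronic energy above the separated molecules at ωB97M-V/def2-TZVP//B3LYP-D3(BJ)/def2-SVP in the gas phase. On the height of this climb, the blind forecast of 31.0 kcal/mol for the barrier in electronic energy above the separated molecules at ωB97M-V/def2-TZVP//B3LYP-D3(BJ)/def2-SVP in the gas phase proved 9.0 kcal/mol too high.

What do the other kinds of energy make of the same saddle point? First comes a barrier of 24.4 kcal/mol in electronic energy with zero-point energy above the separated molecules at ωB97M-V/def2-TZVP//B3LYP-D3(BJ)/def2-SVP in the gas phase. Next comes a barrier of 23.2 kcal/mol in enthalpy above the separated molecules at ωB97M-V/def2-TZVP//B3LYP-D3(BJ)/def2-SVP in the gas phase.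

The quantity that enters a rate expression compares the saddle point with the starting state at a chosen temperature and standard state. The harmonic treatment gives a barrier of 38.7 kcal/mol in free energy (harmonic, 1 atm) above the separated molecules at ωB97M-V/def2-TZVP//B3LYP-D3(BJ)/def2-SVP in the gas phase. The treatment of the low modes brings a barrier of 39.2 kcal/mol in free energy (low modes after Grimme, 1 atm) above the separated molecules at ωB97M-V/def2-TZVP//B3LYP-D3(BJ)/def2-SVP in the gas phase. The change of standard state brings a barrier of 36.8 kcal/mol in free energy (harmonic, 1 M) above the separated molecules at ωB97M-V/def2-TZVP//B3LYP-D3(BJ)/def2-SVP in the gas phase and a barrier of 37.3 kcal/mol in free energy (low modes after Grimme, 1 M) above the separated molecules at ωB97M-V/def2-TZVP//B3LYP-D3(BJ)/def2-SVP in the gas phase.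

From where is the climb counted? A second zero gives a barrier of 25.5 kcal/mol in electronic energy above the complex of the two partners at ωB97M-V/def2-TZVP//B3LYP-D3(BJ)/def2-SVP in the gas phase. Its free-energy counterpart is a barrier of 30.3 kcal/mol in free energy (harmonic, 1 atm) above the complex of the two partners at ωB97M-V/def2-TZVP//B3LYP-D3(BJ)/def2-SVP in the gas phase.

Where does the step lead? The path carries a reaction energy of -23.2 kcal/mol in electronic energy between the minima at the two ends of the path at ωB97M-V/def2-TZVP//B3LYP-D3(BJ)/def2-SVP in the gas phase. Beside it stands a reaction energy of -22.3 kcal/mol in electronic energy between the minima at the two ends of the path at B3LYP-D3(BJ)/def2-SVP in the gas phase. The two sides carry a reaction energy of -29.3 kcal/mol in electronic energy between the separate, relaxed molecules of the two sides at ωB97M-V/def2-TZVP//B3LYP-D3(BJ)/def2-SVP in the gas phase. The blind forecast of -14.0 kcal/mol for the reaction energy in electronic energy between the separate, relaxed molecules of the two sides at ωB97M-V/def2-TZVP//B3LYP-D3(BJ)/def2-SVP in the gas phase proved 15.3 kcal/mol too high.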